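`COC(=O)[C@:8]12C[C@](C)(C(C)=O)[C@H:3]([CH:6]=[N:9]1)[N:2]=[N:5]2`

Start with what sits on the reacting atoms. C8 is a bridgehead carbon: it carries the ester group and is bonded to N5, N9 and a methylene. C3 is the other bridgehead: it carries one hydrogen and is bonded to N2, C6 and the quaternary carbon that bears the methyl and acetyl groups. Three bridges of two atoms each join C8 and C3. One is the double-bonded nitrogen pair N2 and N5, one is the imine made of N9 and C6, and one is the methylene with the quaternary carbon. The imine carbon C6 carries a single hydrogen.

The reaction as drawn is `COC(=O)[C@:8]12C[C@](C)(C(C)=O)[C@H:3]([CH:6]=[N:9]1)[N:2]=[N:5]2>>COC(=O)[C:8]1=[N:9][CH:6]=[CH:3][C@@](C)(C(C)=O)C1.[N:2]#[N:5]`. The step drawn here, read from left to right, is a retro-Diels-Alder loss of dinitrogen from the bicyclic adduct of an azine and an alkene.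

C8-N5 and N2-C3 break, and the two nitrogens leave as dinitrogen. In the organic product, C8-N9 rises to a double bond, C6-N9 drops to a single bond, and C3-C6 rises to a double bond. That product is a six-membered ring.

The forecaster reasoned that opening the bicyclic cage and making the very strong nitrogen triple bond should make the step strongly exothermic. The forecaster expected the barrier to come mainly from stretching two carbon-nitrogen bonds before the triple bond is complete. The forecaster thought that the ester group at C8 and the fused imine should pay back part of that cost.

How high is the climb? Unless something else is named, an energy here is an electronic energy at ωB97M-V/def2-TZVP on geometries from B3LYP-D3(BJ)/def2-SVP in the gas phase, and a barrier is counted from the reactant at its lowest located minimum. The calculation finds a barrier in electronic energy above the reactant at its lowest located minimum at ωB97M-V/def2-TZVP//B3LYP-D3(BJ)/def2-SVP in the gas phase that comes to 11.5 kcal/mol. The blind forecast of 28.0 kcal/mol for the barrier in electronic energy above the reactant at its lowest located minimum at ωB97M-V/def2-TZVP//B3LYP-D3(BJ)/def2-SVP in the gas phase was 16.5 kcal/mol too high.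

That figure is bare electronic energy, and other kinds of energy can be quoted for the same saddle point. Zero-point energy is the vibrational energy that a molecule keeps even at absolute zero. With that term included, the step shows a barrier in electronic energy with zero-point energy above the reactant at its lowest located minimum at ωB97M-V/def2-TZVP//B3LYP-D3(BJ)/def2-SVP in the gas phase that comes to 9.9 kcal/mol. Next in line is enthalpy, with a barrier in enthalpy above the reactant at its lowest located minimum at ωB97M-V/def2-TZVP//B3LYP-D3(BJ)/def2-SVP in the gas phase that comes to 10.0 kcal/mol. Free energy in the harmonic treatment brings a barrier in free energy (harmonic, 1 atm) above the reactant at its lowest located minimum at ωB97M-V/def2-TZVP//B3LYP-D3(BJ)/def2-SVP in the gas phase that comes to 10.0 kcal/mol. Changing the treatment of the low modes brings a barrier in free energy (low modes after Grimme, 1 atm) above the reactant at its lowest located minimum at ωB97M-V/def2-TZVP//B3LYP-D3(BJ)/def2-SVP in the gas phase that comes to 9.9 kcal/mol. Moving the standard state gives a barrier in free energy (harmonic, 1 M) above the reactant at its lowest located minimum at ωB97M-V/def2-TZVP//B3LYP-D3(BJ)/def2-SVP in the gas phase that comes to 10.0 kcal/mol. With the low modes handled the other way on that same standard state, the step shows a barrier in free energy (low modes after Grimme, 1 M) above the reactant at its lowest located minimum at ωB97M-V/def2-TZVP//B3LYP-D3(BJ)/def2-SVP in the gas phase that comes to 9.9 kcal/mol.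

Now for where the step leads. The path closes with a -39.2 kcal/mol reaction energy in electronic energy between the minima at the two ends of the path at ωB97M-V/def2-TZVP//B3LYP-D3(BJ)/def2-SVP in the gas phase. The calculation also has a -38.5 kcal/mol reaction energy in electronic energy between the minima at the two ends of the path at B3LYP-D3(BJ)/def2-SVP in the gas phase. Separating the molecules brings a -35.2 kcal/mol reaction energy in electronic energy between the separate, relaxed molecules of the two sides at ωB97M-V/def2-TZVP//B3LYP-D3(BJ)/def2-SVP in the gas phase. The blind forecast of -45.0 kcal/mol for the reaction energy in electronic energy between the separate, relaxed molecules of the two sides at ωB97M-V/def2-TZVP//B3LYP-D3(BJ)/def2-SVP in the gas phase was 9.8 kcal/mol too low.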